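Begin at the reactant end of the path, before any bond has started to change. You have the whole reaction in front of you, with labels on the reacting atoms: `C[Si](C)(C)C/[C:5](=[N:2]\C)[N:4]=[N+:7]=[N-:6]>>C[Si](C)(C)C[c:5]1[n:2](C)[n:6][n:7][n:4]1`. As drawn, from left to right, this step is an azide-tetrazole ring closure.

What do you see on the left? One open-chain molecule, with no ring anywhere in it. Its centre is C5, a carbon atom with three neighbours. C5 carries a double bond to the imine nitrogen N2 and a single bond to N4. N2 bears a methyl group. N4 is the inner nitrogen of the azide group, and the chain runs on from it through N7 to the terminal nitrogen N6. As drawn, N7 has a formal positive charge and N6 a formal negative charge. The third neighbour of C5 is a methylene carbon, and that methylene carbon carries a trimethylsilyl group: a silicon atom with three methyl groups on it.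

And on the right? One molecule again, built from the same atoms. The product has a five-membered ring of four nitrogen atoms and one carbon atom. Which bond closes that ring? Walk round it: C5, N2, N6, N7, N4, and back to C5. Every link but one is already there on the left. The new bond is N2-N6, which joins the imine nitrogen to the terminal nitrogen of the azide group. One bond forms, and none breaks.

What happens around C5? Write the ring with alternating single and double bonds. N2-C5 drops to a single bond, and C5-N4 rises to a double bond as the neighbouring N4-N7 drops to a single bond. So the double bond moves from one side of C5 to the other.

And the groups? The methyl group stays on N2, now a ring nitrogen. The trimethylsilylmethyl group stays on C5, the ring carbon right next to N2. N4, N6 and N7 bear no group at all.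

How far a bond has come means the share that it has made of its change in Wiberg bond order between the path's two ends; energies are electronic, at B3LYP-D3(BJ)/def2-SVP, in the gas phase, counted from the minimum at the reactant end of the path. This step's barrier is 13.1 kcal/mol and its reaction energy -16.6 kcal/mol. The saddle point has N2-N6 at 2.19 Å (bond order 0.32). The forming bond has come 24% of its way at the saddle point; the 382 steps of its class computed alike show a median of 36%, eight of ten between 23% and 39%: this step lies at the lower edge of that span, within a point of its end. Halved at the median of their reaction energies, +0.9 kcal/mol, these steps show a median of 25% at the saddle points of the half with the lower reaction energies and of 38% in the other half: in this class the bonds have come less far at the saddle points of the steps with the lower reaction energies; this step is of the half with the lower reaction energies. Its class beside two others computed alike, in the order of their median reaction energies; each gives that median and the median of how far the bonds have come at the saddle points: a 1,3-dipolar cycloaddition of an azide to an alkyne, 145 steps: -66.6 kcal/mol, 22%; a [2+2] cycloaddition of two ketenes to a cyclobutane-1,3-dione, 68 steps: -27.8 kcal/mol, 39%; this step's class, 382 steps: +0.9 kcal/mol, 36%. A next step of this step's class has 13 points to allow for around the class's median: eight of ten or more of its steps keep within that; less far the lower that next step's reaction energy. At the more reliable ωB97M-V/def2-TZVP the median reaction energy for this step's class would be about -5 kcal/mol in place of +0.9 kcal/mol, so over half of the steps counted for it are downhill, not uphill.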